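`[H]/N=C/[NH:6]/[CH:2]=[C:1](\C)C=C`

Notes on one step, starting from the groups on C1, C2 and N6 as drawn: `[H]/N=C/[NH:6]/[CH:2]=[C:1](\C)C=C>>[H]/N=C/[N@H+:6]1[CH-:2][C@@:1]1(C)C=C`. In this step, as in every member of its class, a carbon-nitrogen bond forms and a carbon-carbon double bond becomes a single bond; the members are steps that start from one molecule, all from a public data set and recomputed here. The class takes in which changing bonds share an atom and leaves out all else in a structure; in size the members go up to 10 non-hydrogen atoms.

The reactant is a single open-chain molecule with no ring and no formal charge. C1 carries a methyl group and a vinyl group, and it is double-bonded to C2. C2, the other end of that double bond, has one hydrogen and a single bond to N6. The vinyl carbons, C1 and C2 make a four-carbon diene run, with the methyl group on one of its inner carbons and N6 on one of its end carbons. N6 has a hydrogen of its own and a one-carbon arm: the arm's carbon has a hydrogen and a double bond to a terminal nitrogen, which also carries a hydrogen. N6 and C1 share no bond in the reactant; C2 lies between them. In the step, N6-C1 forms as a new bond and C1-C2 drops to a single bond. The product holds a three-membered ring of N6, C1 and C2. N6 now bears a formal positive charge, C2 bears a formal negative charge beside its one hydrogen, and C1 has four non-hydrogen neighbours: N6, C2, the methyl carbon and the vinyl carbon.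

Counted from the minimum at the reactant end of the path: electronic energies, gas phase, geometries from B3LYP-D3(BJ)/def2-SVP throughout. Between B3LYP/def2-SVP and B3LYP-D3(BJ)/def2-SVP this step's barrier moves by -1.0 kcal/mol: from 83.9 kcal/mol to 82.9 kcal/mol. Its class, 96 steps computed alike, has a median of -0.4 kcal/mol for that change, with eight of ten from -1.3 kcal/mol to +0.4 kcal/mol: this step lies inside that span. A small median move, -0.4 kcal/mol: the allowance is what to mind; for a next step computed alike expect the barrier at B3LYP-D3(BJ)/def2-SVP within 0.9 kcal/mol of its barrier at B3LYP/def2-SVP plus the class's median: it held in eight of ten or more of these steps. 1.0 kcal/mol is this step's miss with nothing added, 0.6 kcal/mol its miss with the median added (83.9 kcal/mol gives 83.5 kcal/mol, against 82.9 kcal/mol at B3LYP-D3(BJ)/def2-SVP); the second is within the allowance. This step belongs to the 96 steps counted.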